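`C[SiH:7](C)[CH2:1]/[CH:5]=[CH:9]/c1cccc(F)c1`

Take the bonds that have to change, and take them by their labels. Si7-C9 forms and Si7-C1 breaks. C1-C5 rises to a double bond and C5-C9 drops to a single bond. You can see all four changes in the 3-fluorophenyl member, `C[SiH:7](C)[CH2:1]/[CH:5]=[CH:9]/c1cccc(F)c1>>C[SiH:7](C)[C@H:9](c1cccc(F)c1)[CH:5]=[CH2:1]`. Follow the silicon with your finger: carrying its two methyl groups and its hydrogen, it travels from one end of the chain C1, C5, C9 to the other. All twelve members make this same move.

What differs between them? Just the group on C9, and C9 is itself a reacting atom, the carbon that receives the silicon. Ten members carry a phenyl ring there. In the 3-fluorophenyl, 3-chlorophenyl, 3-cyanophenyl and 3-nitrophenyl members, the ring has one substituent at the same place. The 4-fluorophenyl, 4-chlorophenyl, 4-bromophenyl and 4-nitrophenyl members have theirs on the ring carbon opposite the one bonded to C9. The 3,5-difluorophenyl member has two fluorine atoms, and the 2-chlorophenyl member has its chlorine on the ring carbon next to the one bonded to C9. Two members have no ring at all. The methyl member, `C/[CH:9]=[CH:5]/[CH2:1][SiH:7](C)C`, joins C9 to a carbon, and the methoxy member, `CO/C=C/C[SiH](C)C`, joins it to an oxygen.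

How high is the barrier for each of them? One convention for you: what follows is electronic energy at ωB97M-V/def2-TZVP on geometries from B3LYP-D3(BJ)/def2-SVP in the gas phase wherever nothing else is named, with each barrier counted from the reactant at its lowest located minimum.

Put the 3-fluorophenyl member beside the methoxy member, and the barrier in electronic energy above the reactant at its lowest located minimum at ωB97M-V/def2-TZVP//B3LYP-D3(BJ)/def2-SVP in the gas phase for the methoxy member, 55.5 kcal/mol, is higher than that for the 3-fluorophenyl member, 47.6 kcal/mol. Now two rings that both bear fluorine: the barrier in electronic energy above the reactant at its lowest located minimum at ωB97M-V/def2-TZVP//B3LYP-D3(BJ)/def2-SVP in the gas phase for the 3,5-difluorophenyl member, 47.1 kcal/mol, is lower than that for the 4-fluorophenyl member, 48.2 kcal/mol. With chlorine and the nitro group on the same ring carbon, the barrier in electronic energy above the reactant at its lowest located minimum at ωB97M-V/def2-TZVP//B3LYP-D3(BJ)/def2-SVP in the gas phase for the 3-chlorophenyl member, 47.3 kcal/mol, and that for the 3-nitrophenyl member, 46.8 kcal/mol, are about the same. Take chlorine and bromine on the ring carbon opposite the point of attachment, and the barrier in electronic energy above the reactant at its lowest located minimum at ωB97M-V/def2-TZVP//B3LYP-D3(BJ)/def2-SVP in the gas phase for the 4-chlorophenyl member, 47.8 kcal/mol, and that for the 4-bromophenyl member, 47.5 kcal/mol, are about the same. What about the nitro group and the cyano group, each on its own ring carbon? The barrier in electronic energy above the reactant at its lowest located minimum at ωB97M-V/def2-TZVP//B3LYP-D3(BJ)/def2-SVP in the gas phase for the 4-nitrophenyl member, 46.3 kcal/mol, and that for the 3-cyanophenyl member, 47.0 kcal/mol, are about the same. The remaining pair sets the ring with chlorine beside its point of attachment against the methyl member: the barrier in electronic energy above the reactant at its lowest located minimum at ωB97M-V/def2-TZVP//B3LYP-D3(BJ)/def2-SVP in the gas phase for the 2-chlorophenyl member, 46.9 kcal/mol, is lower than that for the methyl member, 49.3 kcal/mol.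

Which other quantity changes from member to member along with these barriers? Begin with the energy of the reaction itself. In rising order of the reaction energy in electronic energy between the separate, relaxed molecules of the two sides at ωB97M-V/def2-TZVP//B3LYP-D3(BJ)/def2-SVP in the gas phase: the 2-chlorophenyl member, 3.1 kcal/mol, and the methyl member, 3.2 kcal/mol, and the 3,5-difluorophenyl member, 3.5 kcal/mol, and the 4-nitrophenyl member, 3.5 kcal/mol, and the 3-chlorophenyl member, 3.6 kcal/mol, and the 3-cyanophenyl member, 3.6 kcal/mol, and the 3-fluorophenyl member, 3.7 kcal/mol, and the 4-bromophenyl member, 3.7 kcal/mol, and the 4-chlorophenyl member, 3.7 kcal/mol, and the 4-fluorophenyl member, 3.8 kcal/mol, and the 3-nitrophenyl member, 4.0 kcal/mol, about the same; the methoxy member, 7.4 kcal/mol.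

Now look inside the transition state, and for that you need one more convention: the bond orders are of Wiberg's kind, in the IAO basis and the charges are IAO charges, at B3LYP-D3(BJ)/def2-SVP. Where along the path does the transition state stand? The transition state is central in all twelve members. Which of the two silicon bonds has come further? Take the methoxy member: Si7-C1 stands at 79% of its change in bond order at the transition state of the methoxy member, and Si7-C9 stands at 30% of its change in bond order. Then the methyl member: Si7-C1 stands at 75% of its change in bond order at the transition state of the methyl member, and Si7-C9 stands at 28% of its change in bond order. For the 4-nitrophenyl member, Si7-C1 stands at 83% of its change in bond order at the transition state of the 4-nitrophenyl member, and Si7-C9 stands at 24% of its change in bond order.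

What about the charges, read across the members? Begin at C9, the atom that takes up the silicon. In rising order of the charge on C9 at the transition state: the 2-chlorophenyl member, -0.28 e, and the 3-cyanophenyl member, -0.28 e, and the 3-nitrophenyl member, -0.28 e, and the 3,5-difluorophenyl member, -0.27 e, and the 3-chlorophenyl member, -0.27 e, and the 3-fluorophenyl member, -0.27 e, and the 4-bromophenyl member, -0.27 e, and the 4-chlorophenyl member, -0.27 e, and the 4-fluorophenyl member, -0.27 e, and the 4-nitrophenyl member, -0.27 e, and the methyl member, -0.26 e, about the same; the methoxy member, -0.06 e.

Now go to the other end of the chain, to C1, the atom that gives the silicon up. For the rings with a halogen opposite the point of attachment, the calculation finds a charge of -0.43 e on C1 at the transition state of the 4-fluorophenyl member, a charge of -0.43 e on C1 at the transition state of the 4-chlorophenyl member and a charge of -0.42 e on C1 at the transition state of the 4-bromophenyl member. Beside these stand a charge of -0.42 e on C1 at the transition state of the 3-fluorophenyl member, a charge of -0.42 e on C1 at the transition state of the 3-chlorophenyl member and a charge of -0.42 e on C1 at the transition state of the 3,5-difluorophenyl member. With the nitro and cyano groups you meet a charge of -0.39 e on C1 at the transition state of the 4-nitrophenyl member, a charge of -0.41 e on C1 at the transition state of the 3-nitrophenyl member and a charge of -0.41 e on C1 at the transition state of the 3-cyanophenyl member. That leaves a charge of -0.42 e on C1 at the transition state of the 2-chlorophenyl member, a charge of -0.49 e on C1 at the transition state of the methyl member and a charge of -0.52 e on C1 at the transition state of the methoxy member.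

Does the charge on C1 go along with the barrier here?

Among the twelve members, in every pair that differs in both, the lower barrier in electronic energy above the reactant at its lowest located minimum at ωB97M-V/def2-TZVP//B3LYP-D3(BJ)/def2-SVP in the gas phase goes with the less negative charge on C1 at the transition state; in four further pairs the barrier differs though that charge does not.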